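`CC(=O)N(C)[C:1](=[CH:9]/[CH:8]=[CH2:2])/[CH:10]=[CH:3]\[CH3:11]`

I start with what is drawn. C1 sits at the middle of the chain and carries a nitrogen, and that nitrogen bears a methyl group and an acetyl group. C11 is a methyl carbon at the end of one arm, and H11 is one of its hydrogens. C2 is a methylene end on the other arm. Neither reacting carbon carries any other group.

I write the step down: `CC(=O)N(C)[C:1](=[CH:9]/[CH:8]=[CH2:2])/[CH:10]=[CH:3]\[CH3:11]>>CC(=O)N(C)[C:1](/[CH:9]=[CH:8]\[CH3:2])=[CH:10]/[CH:3]=[CH2:11]`

The step drawn here, read from left to right, is a [1,7]-sigmatropic hydrogen shift.

I commit to the bookkeeping. H11-C11 breaks and H11-C2 forms. C11-C3, C10-C1 and C9-C8 each rise to a double bond. C3-C10, C1-C9 and C8-C2 each drop to a single bond. The two sides are drawn as the same compound.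

Before any number, I set down the forecast. The forecaster reasoned that neither end of the chain would carry a strong polar activator. It reasoned that the nitrogen would favour neither direction. It thought the barrier should be that of an ordinary triene hydrogen shift. It expected the cis arrangement around the central double bond to soften that barrier a little. It expected the helical transition state to cost some twisting of the conjugated system. It expected a partly broken carbon-hydrogen bond to add to the cost. The forecaster reasoned that the migration would only exchange the roles of the two arms on C1. It expected the two sides to differ only by the conformer of the product, and that difference should be negligible.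

Now I need an energy. Unless something else is named, an energy here is an electronic energy at ωB97M-V/def2-TZVP on geometries from B3LYP-D3(BJ)/def2-SVP in the gas phase, and a barrier is counted from the reactant at its lowest located minimum.

The calculation gives a 26.5 kcal/mol barrier in electronic energy above the reactant at its lowest located minimum at ωB97M-V/def2-TZVP//B3LYP-D3(BJ)/def2-SVP in the gas phase. The blind forecast of 24.0 kcal/mol for the barrier in electronic energy above the reactant at its lowest located minimum at ωB97M-V/def2-TZVP//B3LYP-D3(BJ)/def2-SVP in the gas phase came out 2.5 kcal/mol too low.

I go through the kinds of energy in turn. Next comes a 24.2 kcal/mol barrier in electronic energy with zero-point energy above the reactant at its lowest located minimum at ωB97M-V/def2-TZVP//B3LYP-D3(BJ)/def2-SVP in the gas phase. Then I write a 23.1 kcal/mol barrier in enthalpy above the reactant at its lowest located minimum at ωB97M-V/def2-TZVP//B3LYP-D3(BJ)/def2-SVP in the gas phase. In the harmonic treatment I get a 26.4 kcal/mol barrier in free energy (harmonic, 1 atm) above the reactant at its lowest located minimum at ωB97M-V/def2-TZVP//B3LYP-D3(BJ)/def2-SVP in the gas phase. For the standard state, I go on to a 26.4 kcal/mol barrier in free energy (harmonic, 1 M) above the reactant at its lowest located minimum at ωB97M-V/def2-TZVP//B3LYP-D3(BJ)/def2-SVP in the gas phase.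

The soft vibrations need a word. The treatment of low modes after Grimme gives each vibration an entropy between that of a harmonic oscillator and that of a free rotor, closer to the rotor the softer the vibration, and it leaves zero-point energy and enthalpy harmonic. That treatment gives me a 25.8 kcal/mol barrier in free energy (low modes after Grimme, 1 atm) above the reactant at its lowest located minimum at ωB97M-V/def2-TZVP//B3LYP-D3(BJ)/def2-SVP in the gas phase. On the molar standard state I write a 25.8 kcal/mol barrier in free energy (low modes after Grimme, 1 M) above the reactant at its lowest located minimum at ωB97M-V/def2-TZVP//B3LYP-D3(BJ)/def2-SVP in the gas phase.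

Where does the count start? So far it starts at the reactant's lowest minimum. The end of the path is a start of its own. That start gives a 23.0 kcal/mol barrier in electronic energy above the minimum at the reactant end of the path at ωB97M-V/def2-TZVP//B3LYP-D3(BJ)/def2-SVP in the gas phase.

Where does the step lead? I get a reaction energy in electronic energy between the minima at the two ends of the path at ωB97M-V/def2-TZVP//B3LYP-D3(BJ)/def2-SVP in the gas phase that comes to 0.9 kcal/mol. I also get a reaction energy in electronic energy between the minima at the two ends of the path at B3LYP-D3(BJ)/def2-SVP in the gas phase that comes to 0.6 kcal/mol. I finish on a reaction energy in electronic energy between the separate, relaxed molecules of the two sides at ωB97M-V/def2-TZVP//B3LYP-D3(BJ)/def2-SVP in the gas phase that comes to 0.0 kcal/mol. The blind forecast of 0.0 kcal/mol for the reaction energy in electronic energy between the separate, relaxed molecules of the two sides at ωB97M-V/def2-TZVP//B3LYP-D3(BJ)/def2-SVP in the gas phase came out exactly right, which counts as a hit.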